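A: Start with the drawing, `C#C[C@@H](C)O[CH:8]=[O:2]`. C8 is the carbon of a formate ester group: it bears the hydrogen H8, a double bond to O2, and a single bond to the ether oxygen. That oxygen sits on a stereocentre carrying a methyl group and a terminal alkyne.

B: And the product?

A: `C#C[C@@H](C)[O+]=[C-:8][OH:2]`. H8 has moved from carbon to oxygen. C8-H8 breaks and O2-H8 forms. C8-O2 drops to a single bond, C8 is left with a formal negative charge, and the ether oxygen is drawn positive and doubly bonded to it.

B: The reacting atoms are C8, O2 and H8, so the transition state is a ring of three atoms. What would one expect from that alone?

A: The forecaster reasoned that a strong bond from carbon to hydrogen and the carbonyl pi bond both have to be paid for. It thought that the alkyne and the methyl group would give no help, and that the barrier should therefore be high. The forecaster judged the product to be a high-energy isomer, so it expected a late transition state. It reasoned that C8-H8 must stretch before O2 can take up the hydrogen, so C8-H8 should change before O2-H8. The forecaster pictured one continuous motion, and it expected a path in one stage.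

B: Then let us walk the path. Conventions, please.

A: On energies, unless something else is named, an energy here is an electronic energy at B3LYP-D3(BJ)/def2-SVP in the gas phase, and a barrier is counted from the minimum at the reactant end of the path. On bonding, bond orders are Wiberg bond orders in the IAO basis.

B: Where does H8 stand between its two partners at the top of the profile?

A: The calculation gives this placement of the hydrogen: at 32% of the stretch of the path in which the bonds change the electronic energy at B3LYP-D3(BJ)/def2-SVP in the gas phase is 80.7 kcal/mol above the minimum at the reactant end of the path, with O2-H8 at 1.22 Å (bond order 0.33), C8-H8 at 1.25 Å (0.52).

B: So that is the saddle point. How does that speak to the expected position?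

A: On the position, the blind forecast that the transition state would be late does not hold: judged by how far the bond changes have come, the transition state is early.

B: And the height itself?

A: The calculation gives an 80.7 kcal/mol barrier in electronic energy above the minimum at the reactant end of the path at B3LYP-D3(BJ)/def2-SVP in the gas phase. A single point on the same geometry gives a 78.6 kcal/mol barrier in electronic energy above the minimum at the reactant end of the path at ωB97M-V/def2-TZVP//B3LYP-D3(BJ)/def2-SVP in the gas phase.

B: Against the guess?

A: On the height, the blind forecast of 73.0 kcal/mol for the barrier in electronic energy above the minimum at the reactant end of the path at B3LYP-D3(BJ)/def2-SVP in the gas phase came out 7.7 kcal/mol too low.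

B: Move on toward the product end. What I want to see there is how the former H8 is held by O2 and what remains of its tie to C8.

A: The calculation shows that at 72% of the stretch of the path in which the bonds change the electronic energy at B3LYP-D3(BJ)/def2-SVP in the gas phase is 65.6 kcal/mol above the minimum at the reactant end of the path, with O2-H8 at 1.01 Å (bond order 0.68), C8-H8 at 1.45 Å (0.15).

B: Does the hydrogen pause anywhere on the way, or does the path show a second phase?

A: On the shape of the path, the blind forecast that the path would run in one stage holds: along the path the bonds change in one stage.

B: That leaves the sequence of the two bonds to H8. Where does each pass its midpoint?

A: According to the calculation, C8-H8 reaches half of its change at 38% of the stretch of the path in which the bonds change, and O2-H8 reaches half of its change at 44% of that stretch.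

B: And the verdict on the sequence?

A: On the sequence, the blind forecast that C8-H8 would change before O2-H8 along the path has the numbers leaning in its favour: they put C8-H8 ahead, though not by enough on every measure for a firm call.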